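`C[C@:2]1([CH:1]=O)[CH:9]=[CH:6][CH:3]=[C:4]1c1ccccc1Cl>>C[C:2]1=[C:4](c2ccccc2Cl)[CH:3]=[CH:6][C@@H:9]1[CH:1]=O`

`C[C@@:2]1([CH:1]=O)[CH:9]=[CH:6][CH:3]=[C:4]1C1CCCC1>>C[C:2]1=[C:4](C2CCCC2)[CH:3]=[CH:6][C@H:9]1[CH:1]=O`

The two reactions drawn here belong to one class: read from left to right, each is a [1,5]-sigmatropic shift of an acyl group around a cyclopentadiene ring.

Handedness aside, the single change between the two structures is the group on C4: a 2-chlorophenyl ring in the 2-chlorophenyl member, a cyclopentyl ring in the cyclopentyl member. Every other atom is drawn alike, except that the members have opposite configurations at C2 in the reactants and at C9 in the products, which has no bearing on the barriers. Each reactant is a cyclopentadiene with five carbons in its ring, one of which bears both a methyl group and a formyl group. In the labels of both members, that ring carbon is C2 and the formyl carbon is C1. The ring runs from C2 through C9, C6 and C3 to C4, and C4 is bonded back to C2. In both members, C1-C9 forms and C1-C2 breaks. Within the ring, C2-C4 rises to a double bond, C6-C3 rises to a double bond, C9-C6 drops to a single bond and C3-C4 drops to a single bond. The varied group stands on C4, which is directly bonded to C2, the carbon that gives up C1. C2 also separates C4 from C9, the carbon that receives C1. No bond inside the varied group, and none joining it to C4, is drawn as changing. Each product is again a cyclopentadiene, with the formyl group and a hydrogen on C9, the methyl group on C2 and the varied group on C4.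

At 1.0 kcal/mol or less a gap counts as too close to call; the numbers compared are electronic energies in the gas phase; the zero of both barriers is the reactant at its lowest located minimum; the geometries come from B3LYP-D3(BJ)/def2-SVP for both levels.

At B3LYP-D3(BJ)/def2-SVP, the 2-chlorophenyl member has a barrier of 13.3 kcal/mol and the cyclopentyl member one of 15.0 kcal/mol; the 2-chlorophenyl member's is the lower by 1.7 kcal/mol.

At B3LYP-D3(BJ)/def2-TZVP the calculation gives 13.4 kcal/mol for the 2-chlorophenyl member and 14.6 kcal/mol for the cyclopentyl member; between the two lies a gap of 1.2 kcal/mol, the 2-chlorophenyl member being the lower.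

With the change of level the 2-chlorophenyl member's barrier moves by +0.1 kcal/mol and the cyclopentyl member's by -0.4 kcal/mol: the gap (the cyclopentyl member's barrier less the 2-chlorophenyl member's) goes from +1.7 kcal/mol to +1.2 kcal/mol and so moves by 0.5 kcal/mol.

Among 155 counted pairs that 129 reactions of the class form, a barrier's move has a median size of 0.4 kcal/mol, a gap's move one of 0.2 kcal/mol, and eight of ten gaps move by no more than 0.5 kcal/mol; the order that is called at B3LYP-D3(BJ)/def2-SVP, in 65 pairs, stands at B3LYP-D3(BJ)/def2-TZVP in 61, is turned round in none and is too close to call in 4; this pair is among those counted.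

When a further pair of the class is taken up, the gap at B3LYP-D3(BJ)/def2-SVP carries over to B3LYP-D3(BJ)/def2-TZVP as it is, within 0.5 kcal/mol in eight cases of ten; a single barrier is another matter: its median move, 0.4 kcal/mol, is at least twice the gap's, 0.2 kcal/mol; these numbers are on the change of level alone, not on how true either level is.

This pair's own move of the gap, 0.5 kcal/mol, lies within the 0.5 kcal/mol that covers eight cases of ten; the 2-chlorophenyl member has the lower barrier at B3LYP-D3(BJ)/def2-SVP and at B3LYP-D3(BJ)/def2-TZVP alike: the order holds.

How often such an estimate holds was counted on some computed cases of the class; for further cases it may hold less often.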